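What do the drawn structures show, before anything is computed? The step is `O=C(Nc1nc(C)ccc1)[c:9]1[n:12][c:2]([cH:7][cH:13][c:8]1[O:3][C:4](C)(C)[CH:10]=[CH2:11])C>>N(c1cccc(n1)C)C(=O)[C:9]1=[N:12][C:2](C)=[CH:7][C@@H:13]([CH2:11][CH:10]=[C:4](C)C)[C:8]1=[O:3]`. In the reactant, O3 joins C4 to the pyridine ring at C8. C4 carries two methyl groups and the alkene carbons C10 and C11. One neighbour of C8 in the ring, C9, bears the amide group; the other, C13, bears a hydrogen. The reaction is the Claisen rearrangement of an allyl aryl ether.

Which bonds must change? As drawn, C11-C13 forms and C4-O3 breaks. Beyond those two, O3-C8 turns into a double bond, C10-C4 rises to a double bond and C11-C10 becomes a single bond.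

What could be foreseen from this? The forecaster reasoned that losing the pyridine ring in the product should keep the barrier high. The forecaster argued that the two methyl groups on C4 would weaken the carbon-oxygen bond. The forecaster thought that the new alkene between C4 and C10 would stabilise the transition state. The forecaster concluded that these effects should pull the barrier below that of the simple allyl aryl ether. The forecaster pictured a transition state with both partial bonds long. The forecaster assumed that C11-C13 would be the longer of the two, since bonding at C13 should come late.

What yardstick is there for such lengths? The computation shows C4-O3 of length 1.46 Å at the reactant end, and C11-C13 at 1.56 Å at the end of the path. And at the saddle point itself? The optimised structure has 2.13 Å for C11-C13 and 2.19 Å for C4-O3 in the transition state. The forecast that C11-C13 would be the longer of the two did not hold. The guess of 2.52 Å for C11-C13 ended up 0.39 Å too long. As for the breaking bond, the forecast of 2.38 Å for C4-O3 lay 0.19 Å too long.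

Lengths alone leave open how much bonding is present. Wiberg bond orders come from GFN2-xTB. The saddle point has a C11-C13 bond order of 0.36 in the transition state and a C4-O3 bond order of 0.21. The chain carbons carry a C10-C4 bond order of 1.43 and a C11-C10 bond order of 1.45. At the oxygen, the computed structure has an O3-C8 bond order of 1.52.

How high is the climb? The scale is gas-phase electronic energy, from the minimum at the start of the path, where nothing else is named. Both geometries and energies were obtained with OrbMol v2 (a neural network potential). The calculation arrives at a barrier of 37.0 kcal/mol. On the question of height, the blind forecast of 29.0 kcal/mol for the barrier proved 8.0 kcal/mol too low. And where does the product stand? This step carries a reaction energy that comes to 14.2 kcal/mol from the first minimum to the last. The path was traced from a single starting conformer. The potential approximates ωB97M-V/def2-TZVPD. A correction fitted to DFT on similar steps lowered the energy of the saddle point by three tenths of a kcal/mol.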